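What could the forecaster see, and what not? It had the two structures, the bonds that change, the level, the medium and the question asked. It had no number of the calculation. A sceptic starts from the same position and asks what the drawing alone can settle. The step as drawn is `c1ccc([C:6]([CH:4]=[C:3]=[O:5])=[O:1])cc1.COC(=O)[CH:7]=[O:8]>>COC(=O)[C@H:7]1[O:1][C:6](c2ccccc2)=[CH:4][C:3](=[O:5])[O:8]1`. The step drawn here, read from left to right, is a [4+2] cycloaddition of an alpha-oxoketene with a carbonyl compound to a 1,3-dioxin-4-one. Partner A is `[O:5]=[C:3]=[CH:4][C:6](=[O:1])c1ccccc1`, which bears O1, C3, C4, O5 and C6, and partner B is `COC(=O)[CH:7]=[O:8]`, which bears C7 and O8.

What does the drawing settle? O1 is the ketone oxygen on C6, and C6 is bonded to C4. C4 is bonded to C3, the central carbon of the ketene unit, which also carries O5 by a double bond. C7 carries O8 by a double bond and bears the ester group. Two new bonds have to appear: O1-C7 forms and C3-O8 forms. C7-O8 drops to a single bond, O1-C6 drops to a single bond, C4-C3 drops to a single bond, and C6-C4 rises to a double bond. The molecule on the right of the arrow holds a six-membered ring with two ring oxygens.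

The drawing gives no energy and no distance, and the forecaster had to reason its way to both. The forecaster judged C3 to be extremely electrophilic and open to attack by a lone pair on O8. The forecaster argued that the ester group would make C7 a good acceptor for a lone pair on O1. It concluded that the barrier should be low. The forecaster reasoned that so strongly exothermic a step should have an early transition state with both forming bonds still long. The C3-O8 distance should be moderately short and the O1-C7 distance clearly longer.

Each of those claims needs a number of its own, and an energy needs a stated convention before it can be trusted. Barriers are counted from the separated molecules; unless something else is named they are given in enthalpy, in the gas phase, at ωB97M-V/def2-TZVP//B3LYP-D3(BJ)/def2-SVP. What separates the two ends of the step? For those two ends the calculation has a -29.8 kcal/mol reaction energy in enthalpy between the separate, relaxed molecules of the two sides at ωB97M-V/def2-TZVP//B3LYP-D3(BJ)/def2-SVP in the gas phase. And how high is the climb between them? It comes out as a barrier of 5.5 kcal/mol in enthalpy above the separated molecules at ωB97M-V/def2-TZVP//B3LYP-D3(BJ)/def2-SVP in the gas phase. The blind forecast of 7.5 kcal/mol for the barrier in enthalpy above the separated molecules at ωB97M-V/def2-TZVP//B3LYP-D3(BJ)/def2-SVP in the gas phase was 2.0 kcal/mol too high, which counts as a hit.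

Next come the atoms themselves: how far apart do the reacting ends stand at the top of that climb? The optimised structure has an O1-C7 distance of 2.11 Å at the transition state. The forecast of 2.15 Å for O1-C7 was 0.04 Å too long, which counts as a hit. The second contact comes in at a C3-O8 distance of 2.08 Å. The forecast of 1.80 Å for C3-O8 was 0.28 Å too short. What scale do these distances need? The closed ring supplies it, with an O1-C7 distance of 1.42 Å at the product end of the path and a C3-O8 distance of 1.39 Å.

Is this point a genuine saddle, and what moves in it? The structure has a single imaginary frequency of 182i cm-1. O1-C7 makes up 32% of the stretching of the two forming bonds in the imaginary mode, while C3-O8 makes up 68% of the stretching of the two forming bonds in the imaginary mode.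

What does it cost to bring the partners into this shape? The electronic distortion energy of partner B at B3LYP-D3(BJ)/def2-SVP in the gas phase, 2.6 kcal/mol, is smaller than that of partner A, 12.0 kcal/mol. What do the distorted partners then offer each other? The answer is an electronic interaction energy of -16.3 kcal/mol between the two distorted partners at the transition state at B3LYP-D3(BJ)/def2-SVP in the gas phase. Which pairing of frontier orbitals lies closer? The gap from the HOMO of partner B to the LUMO of partner A at B3LYP-D3(BJ)/def2-SVP, 5.6 eV, is larger than the gap from the HOMO of partner A to the LUMO of partner B at B3LYP-D3(BJ)/def2-SVP, 4.6 eV.

Distances alone leave open how much bonding and how much charge have shifted, and those two quantities need definitions as well. The bond orders are of Wiberg's kind, in the IAO basis and the charges are IAO charges, at B3LYP-D3(BJ)/def2-SVP. Has charge passed between the partners? The saddle point carries a net charge of 0.02 e on partner A at the transition state and a net charge of -0.02 e on partner B at the transition state. Atom by atom, the ketone oxygen shows a charge of -0.48 e on O1 at the reactant end of the path and a charge of -0.43 e on O1 at the transition state. Its partner in the new bond shows a charge of 0.23 e on C7 at the reactant end of the path and a charge of 0.24 e on C7 at the transition state. The other new bond joins atoms with a charge of 0.51 e on C3 at the reactant end of the path and a charge of 0.50 e on C3 at the transition state, and with a charge of -0.34 e on O8 at the reactant end of the path and a charge of -0.38 e on O8 at the transition state.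

The last question is where this structure stands between the two ends. Inside partner A the bonds read C6-C4 with a bond order of 1.20, O1-C6 with a bond order of 1.58 and C4-C3 with a bond order of 1.46, next to O5-C3 with a bond order of 2.07. Inside partner B there is C7-O8 with a bond order of 1.70. As for the two new bonds, the bond order of O1-C7 at the transition state, 0.21, and that of C3-O8, 0.20, are about the same. O1-C7 and C3-O8 are about equally far along at the transition state. On average the two forming bonds stand at 21% of their change in bond order at the transition state. The blind forecast that the transition state would be early holds: this is an early transition state.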